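`C1CC(CC[S@H+:5][SiH2-:4])C1>>C1CC(CC[S:5][SiH3:4])C1`

`COc1cccc(CC[S@@H+:5][SiH2-:4])c1>>COc1cccc(CC[S:5][SiH3:4])c1`

One class holds both reactions shown: taken from left to right as drawn, either one is a shift of a hydrogen from sulfur to silicon in the Lewis adduct of a silylene with a single thiol molecule, the second half of the insertion into the S-H bond, computed in the gas phase.

In the cyclobutyl member and the 3-methoxyphenyl member alike, the working end is a sulfur, S5, bonded to a silicon, Si4, and to a two-carbon chain. On the left-hand side of each reaction, S5 carries H5 and a formal positive charge, while Si4 carries two hydrogens and a formal negative charge. On the right-hand side stands a neutral molecule with no formal charges: S5 is bonded to the silicon and the chain, and Si4 carries three hydrogens, the former H5 among them. For both members, the right-hand side has the new Si4-H5 bond, and the S5-H5 bond is gone. The one group that changes stands at the end of the chain away from sulfur. The cyclobutyl member has a four-membered carbon ring there, joined through one ring carbon. The 3-methoxyphenyl member has a benzene ring there, with a methoxy group meta to the chain. On both sides of each reaction, this group sits two chain carbons away from S5, neither on an atom whose bonds change nor next to one.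

The four numbers rest on the structures optimised in the gas phase; lower means more negative or less positive, and a lower member is named only where the two differ by more than 1.0 kcal/mol; the reaction energies compared are electronic ones, from the single level B3LYP-D3(BJ)/def2-SVP; either member's reaction energy is a difference between the reactant and the product, each at its lowest located minimum: right-hand side less left-hand side.

For the reaction energy in the gas phase the calculation returns -43.5 kcal/mol for the cyclobutyl member and -43.9 kcal/mol for the 3-methoxyphenyl member; the two differ by 0.4 kcal/mol: too close to call.

The cyclobutyl member's reaction energy in a conductor-like polarizable continuum model of acetonitrile amounts to -38.5 kcal/mol, the 3-methoxyphenyl member's to -39.6 kcal/mol: a difference of 1.1 kcal/mol, and the 3-methoxyphenyl member lies lower.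

The 3-methoxyphenyl member's reaction energy less the cyclobutyl member's equals the energy of an exchange on paper, in which the 3-methoxyphenyl member's reaction runs forwards and the cyclobutyl member's backwards.

Between the gas phase and the conductor-like model of acetonitrile the shifts in reaction energy are +5.0 kcal/mol for the cyclobutyl member, +4.3 kcal/mol for the 3-methoxyphenyl member; that takes the difference from -0.4 kcal/mol to -1.1 kcal/mol: a change of 0.7 kcal/mol.

For this class the count runs over 123 pairs, which draw on 117 reactions: the median shift of a reaction energy is 4.3 kcal/mol in size, the median change of a difference 0.5 kcal/mol; eight in ten differences change by 0.9 kcal/mol or less; a lower member can be named in the gas phase in 60 pairs: in the conductor-like model of acetonitrile the same member is lower in 38, the other in none, and the call is too close in 22; this pair is one of the pairs counted for the class.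

If a further pair from the class is to be judged, the difference in the conductor-like model of acetonitrile can be put equal to the one in the gas phase, a rule that is off by 0.9 kcal/mol or less eight times out of ten; in 38 of the 60 ranked pairs the lower member stays the same; single reaction energies are shifted at least twice as much, 4.3 kcal/mol against 0.5 kcal/mol in the median; agreement between the two settings is counted; the accuracy of the continuum model is a separate matter.

Held against that rule, this pair's difference changes by 0.7 kcal/mol, within the rule's 0.9 kcal/mol; the call is too close in the gas phase; in the conductor-like model of acetonitrile the lower reaction energy belongs to the 3-methoxyphenyl member.

How often such an estimate holds was counted on some computed cases of the class; for further cases it may hold less often.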